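`COC[NH2+:6][BH3-:7].C[C:1](c1ccoc1)=[O:9]`

Two bonds have to form, H6-O9 and H7-C1, and two have to break, H6-N6 and B7-H7. The step as drawn is `COC[NH2+:6][BH3-:7].C[C:1](c1ccoc1)=[O:9]>>COC[NH:6][BH2:7].C[C@H:1](c1ccoc1)[OH:9]`. The step drawn here, read from left to right, is a transfer of two hydrogens from an amine borane to a carbonyl group.

Take the left side atom by atom. In the amine borane, N6 carries H6, a methoxymethyl group and a further hydrogen, and it is joined to B7, which holds H7 and two further hydrogens. As drawn, N6 bears the formal plus charge and B7 the formal minus charge. In the ketone, C1 carries a methyl group and a furan ring and is double-bonded to O9.

On the right side, the former H7 stands on C1 and the former H6 stands on O9. So H7 moves from B7 to C1, and H6 moves from N6 to O9. C1-O9 drops to a single bond. N6 and B7 have each given up one hydrogen and carry no formal charge any more. C1 now holds four different groups: the methyl group, the furan ring, O9 and the former H7. The furan ring and the methoxymethyl group take part in none of the four bonds named at the start.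

Now to the path itself. The setting, unless another is named: electronic energy, B3LYP-D3(BJ)/def2-SVP, the gas phase, with a barrier measured from the complex of the two partners. Bond orders are Wiberg bond orders in the IAO basis and charges are IAO charges. The two hydrogens H6 and H7 are the atoms to look at along the way: at 2% of the stretch of the path in which the bonds change, the electronic energy at B3LYP-D3(BJ)/def2-SVP in the gas phase is 6.6 kcal/mol above the complex of the two partners, with H6-O9 at 1.67 Å (bond order 0.10), H7-C1 at 2.05 Å (0.05), H6-N6 at 1.04 Å (0.79), B7-H7 at 1.22 Å (0.91).

Where does the transition state lie? 32% of the stretch of the path in which the bonds change lies before the transition state. How far have the four bonds changed there? At the transition state the four forming and breaking bonds stand, on average, at 41% of their change in bond order; under 40% counts as early and over 60% as late, so it is central; the per cent of the stretch measures something else, the place on the way.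

How high is that transition state? The calculation gives a 15.7 kcal/mol barrier above the complex of the two partners, in electronic energy at B3LYP-D3(BJ)/def2-SVP in the gas phase. Beside it stands a 19.3 kcal/mol barrier above the complex of the two partners, in electronic energy at ωB97M-V/def2-TZVP//B3LYP-D3(BJ)/def2-SVP in the gas phase.

How do the two bonds at H6 stand at that point, and the two at H7? At the transition state, H6-O9 and H6-N6 are about equally far along, and at the transition state, B7-H7 and H7-C1 are about equally far along.

And the two bonds that break, B7-H7 and H6-N6? B7-H7 is further along than H6-N6 at the transition state. The path has a single stage.

Then the atoms to look at are O9 and C1: at 51% of the stretch of the path in which the bonds change, the electronic energy at B3LYP-D3(BJ)/def2-SVP in the gas phase is 4.1 kcal/mol above the complex of the two partners, with H6-O9 at 0.99 Å (bond order 0.73), H7-C1 at 1.13 Å (0.76), H6-N6 at 1.65 Å (0.14), B7-H7 at 1.62 Å (0.16).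

From the point at 51% of that stretch the energy has 13.3 kcal/mol yet to fall to the minimum at the product end of the path. The step comes out at a -9.2 kcal/mol reaction energy between the minima at the two ends of the path, in electronic energy at B3LYP-D3(BJ)/def2-SVP in the gas phase.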